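`Clc1ccc([C:2]2=[CH:8][C@@H:1]([B:6]3OCCO3)[CH:5]=[CH:3]2)cc1`

The five carbons C1, C5, C3, C2 and C8 form one ring. C1 is the saturated ring carbon: it carries a hydrogen and the boryl group, attached through B6, whose two oxygen atoms close a second five-membered ring with a two-carbon bridge. One neighbour of C1, the carbon C5, carries a hydrogen and stands in a double bond to C3. The other neighbour, C8, stands in a double bond to C2. C2 is joined to both C3 and C8 and carries a chlorophenyl group, with the chlorine opposite the point of attachment, so that group stands on neither C1 nor C5. The step as drawn is `Clc1ccc([C:2]2=[CH:8][C@@H:1]([B:6]3OCCO3)[CH:5]=[CH:3]2)cc1>>Clc1ccc([C:2]2=[CH:3][C@H:5]([B:6]3OCCO3)[CH:1]=[CH:8]2)cc1`. Reading the two sides against each other, B6-C1 breaks and B6-C5 forms. C1-C8 rises to a double bond, C3-C2 rises to a double bond, C5-C3 drops to a single bond and C2-C8 drops to a single bond. As drawn, from left to right, this step is a [1,5]-sigmatropic shift of a boryl group around a cyclopentadiene ring. The two sides of this step are mirror images of one molecule, which a drawing without stereo marks does not show: the step is degenerate.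

The saddle point and the minima on both sides were optimised at B3LYP-D3(BJ)/def2-SVP, and every other level named below is a single point on those geometries. How high is the barrier for carrying B6 from C1 to C5? How far does that number differ from one level to the next? What energy separates the two sides at each level? What follows is electronic energy at B3LYP-D3(BJ)/def2-SVP in the gas phase, with each barrier counted from the reactant at its lowest located minimum, wherever nothing else is named.

For the optimised saddle point, the calculation gives a barrier of 13.5 kcal/mol in electronic energy above the reactant at its lowest located minimum at B3LYP-D3(BJ)/def2-SVP in the gas phase. With the basis set kept, a single point yields a barrier of 14.0 kcal/mol in electronic energy above the reactant at its lowest located minimum at B3LYP/def2-SVP//B3LYP-D3(BJ)/def2-SVP in the gas phase. A change of both functional and basis set brings a barrier of 12.1 kcal/mol in electronic energy above the reactant at its lowest located minimum at M06-2X/def2-TZVP//B3LYP-D3(BJ)/def2-SVP in the gas phase. The last single point returns a barrier of 14.2 kcal/mol in electronic energy above the reactant at its lowest located minimum at ωB97X-D/6-311+G(d,p)//B3LYP-D3(BJ)/def2-SVP in the gas phase.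

Now the reaction energies. The two minima come out with a reaction energy of 0.0 kcal/mol in electronic energy between the reactant and the product, each at its lowest located minimum at B3LYP-D3(BJ)/def2-SVP in the gas phase. Next comes a reaction energy of 0.0 kcal/mol in electronic energy between the reactant and the product, each at its lowest located minimum at B3LYP/def2-SVP//B3LYP-D3(BJ)/def2-SVP in the gas phase. Then comes a reaction energy of -0.1 kcal/mol in electronic energy between the reactant and the product, each at its lowest located minimum at M06-2X/def2-TZVP//B3LYP-D3(BJ)/def2-SVP in the gas phase. The series closes with a reaction energy of -0.3 kcal/mol in electronic energy between the reactant and the product, each at its lowest located minimum at ωB97X-D/6-311+G(d,p)//B3LYP-D3(BJ)/def2-SVP in the gas phase.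

The shifts are counted from the level of the geometry, in the same sequence of levels. With the basis set kept, from B3LYP-D3(BJ)/def2-SVP to B3LYP/def2-SVP//B3LYP-D3(BJ)/def2-SVP the barrier, counted from the reactant at its lowest located minimum, moves by 0.5 kcal/mol: the two values count as about the same; both barriers are in electronic energy in the gas phase. The remaining two levels differ from the level of the geometry in functional and in basis set alike. For the first of them, from B3LYP-D3(BJ)/def2-SVP to M06-2X/def2-TZVP//B3LYP-D3(BJ)/def2-SVP the barrier, counted from the reactant at its lowest located minimum, falls by 1.4 kcal/mol; both barriers are in electronic energy in the gas phase. For the second, from B3LYP-D3(BJ)/def2-SVP to ωB97X-D/6-311+G(d,p)//B3LYP-D3(BJ)/def2-SVP the barrier, counted from the reactant at its lowest located minimum, moves by 0.7 kcal/mol: the two values count as about the same; both barriers are in electronic energy in the gas phase.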